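`COC(=O)[C:6](C(C)=O)=[N+:5]=[N-:7].C1COC([C:1]#[CH:8])O1`

At the saddle point the reacting atoms form a ring of five, C6, N5, N7, C1 and C8, and the drawn reaction shows where each of them comes from: `COC(=O)[C:6](C(C)=O)=[N+:5]=[N-:7].C1COC([C:1]#[CH:8])O1>>COC(=O)[C@@:6]1(C(C)=O)[N:5]=[N:7][C:1](C2OCCO2)=[CH:8]1`.

As drawn, from left to right, this step is a 1,3-dipolar cycloaddition of a diazo compound to an alkyne.

What can be read from the drawing alone? C6 carries a methyl ester group and an acetyl group, and the chain of the first partner runs C6, N5, N7. In the second partner C1 carries the dioxolane ring, C8 carries hydrogen, and C8-C1 is a triple bond. Two bonds form, C6-C8 and N7-C1. C6-N5 drops to a single bond, and C8-C1 is drawn double in the product.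

A sceptic then asks which structures any energy rests on. The saddle point and the minima on both sides were optimised at B3LYP-D3(BJ)/def2-SVP in the gas phase, and every other level here is a single point on those structures. What does each number count? Energies are given in electronic energy at B3LYP-D3(BJ)/def2-SVP in the gas phase and a barrier is counted from the complex of the two partners, unless something else is named.

Does the dispersion term carry any weight in this barrier? At B3LYP-D3(BJ)/def2-SVP, in electronic energy, the D3(BJ) dispersion term moves the barrier, counted from the complex of the two partners, by 0.1 kcal/mol: the two values count as about the same.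

What happens when the basis set alone is exchanged? From B3LYP-D3(BJ)/def2-SVP to B3LYP-D3(BJ)/def2-TZVP//B3LYP-D3(BJ)/def2-SVP the barrier, counted from the complex of the two partners, moves by 0.0 kcal/mol: the two values count as about the same; both barriers are in electronic energy in the gas phase.

What of a second functional? From B3LYP-D3(BJ)/def2-SVP to M06-2X/def2-TZVP//B3LYP-D3(BJ)/def2-SVP the barrier, counted from the complex of the two partners, rises by 3.7 kcal/mol; both barriers are in electronic energy in the gas phase.

And a third functional, taken in two basis sets? With the first of them, from B3LYP-D3(BJ)/def2-SVP to ωB97X-D/6-311+G(d,p)//B3LYP-D3(BJ)/def2-SVP the barrier, counted from the complex of the two partners, rises by 2.6 kcal/mol; both barriers are in electronic energy in the gas phase. With the second, from B3LYP-D3(BJ)/def2-SVP to ωB97X-D/def2-TZVP//B3LYP-D3(BJ)/def2-SVP the barrier, counted from the complex of the two partners, rises by 3.2 kcal/mol; both barriers are in electronic energy in the gas phase.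

A shift is only a difference between two barriers. How high, then, is each barrier on its own? Level after level on the same structures (the saddle point and the minima on both sides, from B3LYP-D3(BJ)/def2-SVP), the barrier in electronic energy above the complex of the two partners in the gas phase reads 26.9 kcal/mol at B3LYP-D3(BJ)/def2-SVP, 27.0 kcal/mol at B3LYP/def2-SVP, 26.9 kcal/mol at B3LYP-D3(BJ)/def2-TZVP, 30.6 kcal/mol at M06-2X/def2-TZVP, 29.5 kcal/mol at ωB97X-D/6-311+G(d,p) and 30.1 kcal/mol at ωB97X-D/def2-TZVP.

One open question remains, and it concerns the two ends of the path: what energy separates those minima at each level? The geometry's own level has a reaction energy of -27.0 kcal/mol between the minima at the two ends of the path, in electronic energy at B3LYP-D3(BJ)/def2-SVP in the gas phase. Beside it stands a reaction energy of -26.9 kcal/mol between the minima at the two ends of the path, in electronic energy at B3LYP/def2-SVP//B3LYP-D3(BJ)/def2-SVP in the gas phase. The exchanged basis set brings a reaction energy of -23.7 kcal/mol between the minima at the two ends of the path, in electronic energy at B3LYP-D3(BJ)/def2-TZVP//B3LYP-D3(BJ)/def2-SVP in the gas phase. The second functional brings a reaction energy of -25.9 kcal/mol between the minima at the two ends of the path, in electronic energy at M06-2X/def2-TZVP//B3LYP-D3(BJ)/def2-SVP in the gas phase. The third functional brings a reaction energy of -31.2 kcal/mol between the minima at the two ends of the path, in electronic energy at ωB97X-D/6-311+G(d,p)//B3LYP-D3(BJ)/def2-SVP in the gas phase. Its other basis set brings a reaction energy of -30.2 kcal/mol between the minima at the two ends of the path, in electronic energy at ωB97X-D/def2-TZVP//B3LYP-D3(BJ)/def2-SVP in the gas phase.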